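The forecaster could see the structures, the bonds that change, the level and the medium, and it could see no number of the calculation. I start from the same drawing: `COC(OC)/[C:3](=[CH:5]/[C:6](C)=[N:2]/C)[CH3:9]>>COC(OC)[C:3](/[CH:5]=[C:6](/C)[NH:2]C)=[CH2:9]`.

The step drawn here, read from left to right, is a [1,5] sigmatropic shift of hydrogen from a methyl group, cis to the imine carbon and facing the lone pair of nitrogen, to the nitrogen of a 1-azadiene, giving a dienamine.

I read the atoms off the left side. C3 carries the dimethoxymethyl group and the methyl carbon C9. C9 holds H9. C3 is double-bonded to C5. C5 is joined to C6, and C6 carries a methyl group. C6 is double-bonded to N2, and N2 carries a methyl group of its own. The chain C9, C3, C5, C6, N2 holds five atoms. On the right side, the former H9 stands on N2. H9-C9 breaks and H9-N2 forms. C9-C3 rises to a double bond, and C5-C6 rises to a double bond. C3-C5 drops to a single bond, and C6-N2 drops to a single bond.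

What can a mind do with that alone? The forecaster reasoned that a nitrogen end would take up the hydrogen better than a carbon end would. The forecaster thought the shift would be thermally allowed. It reasoned that going from imine to enamine would cost energy, and it reasoned that the extended conjugation of the product would roughly pay that back. The forecaster concluded that the step should be close to thermoneutral. With that balance, the hydrogen should stand roughly midway between C9 and N2, and the transition state should be central. The forecaster expected both bonds to the hydrogen to be stretched beyond their resting lengths. It expected the bond to C9 to stay the longer one, because a carbon-hydrogen bond should be longer than a nitrogen-hydrogen bond. The forecaster judged that hydrogen shifts over an all-carbon frame would be demanding, and that the nitrogen acceptor would lower that cost.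

Now I go to the calculation. I take the geometry and begin on the carbon side. The starting point is H9-C9 measuring 1.10 Å at the reactant end of the path. The saddle point has H9-C9 measuring 1.38 Å at the transition state.

The forecast of 1.40 Å for H9-C9 turned out 0.02 Å too long, which counts as a hit.

I cross to the nitrogen side. The optimised saddle point has H9-N2 measuring 1.34 Å.

The forecast of 1.30 Å for H9-N2 turned out 0.04 Å too short, which counts as a hit.

Then comes H9-N2 measuring 1.02 Å at the product end of the path.

Next I want the electrons. The bond orders are of Wiberg's kind, in the IAO basis and the charges are IAO charges, at B3LYP-D3(BJ)/def2-SVP. Around H9 the saddle point has an H9-C9 bond order of 0.46 at the transition state and an H9-N2 bond order of 0.43. The two bonds drawn single on the left side carry a C9-C3 bond order of 1.32 and a C5-C6 bond order of 1.30. The two bonds drawn double on the left side carry a C3-C5 bond order of 1.47 and a C6-N2 bond order of 1.51.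

Charges come next. I read 0.15 e on H9 at the reactant end of the path, then 0.21 e on H9 at the transition state. For the carbon I read -0.40 e on C9 at the reactant end of the path, then -0.46 e on C9 at the transition state. For the nitrogen I read -0.29 e on N2 at the reactant end of the path, then -0.28 e on N2 at the transition state.

How far have the bonds to the hydrogen come? H9-N2 has covered 49% of the way to its product bond order. H9-C9 has covered 52% of the way to its product bond order. On average the two forming and breaking bonds stand at 50% of their change in bond order. H9-C9 and H9-N2 are about equally far along at the transition state. On the place of the saddle point along the path, the blind forecast that the transition state would be central holds: the saddle point is central. The path has a single stage.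

That leaves the energy. The setting, unless another is named: free energy (low modes after Grimme, 1 M), ωB97M-V/def2-TZVP//B3LYP-D3(BJ)/def2-SVP, the gas phase, with a barrier measured from the reactant at its lowest located minimum. Product against reactant comes to a 2.6 kcal/mol reaction energy at ωB97M-V/def2-TZVP//B3LYP-D3(BJ)/def2-SVP in the gas phase, in free energy (low modes after Grimme, 1 M), between the reactant and the product, each at its lowest located minimum. The climb comes out as a 25.2 kcal/mol barrier at ωB97M-V/def2-TZVP//B3LYP-D3(BJ)/def2-SVP in the gas phase, in free energy (low modes after Grimme, 1 M), above the reactant at its lowest located minimum.

The blind forecast of 33.0 kcal/mol for the barrier in free energy (low modes after Grimme, 1 M) above the reactant at its lowest located minimum at ωB97M-V/def2-TZVP//B3LYP-D3(BJ)/def2-SVP in the gas phase turned out 7.8 kcal/mol too high.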